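The first reaction is `C[C:7](N)=[O:10].C=[CH:3][NH:6]N>>C=[CH:3][O:10][C@@:7](C)(N)[NH:6]N`, and the second reaction is `[H]/[N:14]=[C:5](N)/[C:4](C)=[N:13]/N.[NH3:1]>>C[C:4]([N:13](N)[NH2:1])=[C:5](N)[NH2:14]`.

Start with the named atoms of the first reaction. One partner is acetamide, `C[C:7](N)=[O:10]`. C7 is its carbonyl carbon, which carries a methyl group and an amino group, and O10 is the oxygen held to C7 by a double bond. The other partner, `C=[CH:3][NH:6]N`, is a hydrazine with a vinyl group on one nitrogen. C3 is the inner carbon of that vinyl group: it bears one hydrogen, a double bond to the methylene end, and a single bond to N6. N6 is the nitrogen on C3, and it bears one hydrogen and a further amino group.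

The named atoms of the second reaction sit on a short chain and on ammonia. The chain is `[H]/[N:14]=[C:5](N)/[C:4](C)=[N:13]/N`. C5 carries an amino group and a double bond to N14, and N14 bears one hydrogen. C4 carries a methyl group and a double bond to N13, and N13 bears an amino group. A single bond joins C4 to C5, which gives a row of four atoms, N14, C5, C4 and N13, with a double bond at each end of the row. The partner is ammonia, `[NH3:1]`: N1 is its nitrogen, and H1 is one of its three hydrogens. No drawing in either reaction has a formal charge.

Now what changes. On the acetamide side, C7-N6 forms and O10-C3 forms. N6-C3 breaks. C7-O10 drops to a single bond. In plain words, the vinyl group comes off N6 and goes onto the carbonyl oxygen, and N6, still carrying its amino group, goes onto the carbonyl carbon. The reacting atoms C7, O10, C3 and N6 form a ring of four atoms at the transition state. The product is `C=[CH:3][O:10][C@@:7](C)(N)[NH:6]N`. Its C7 now has four single bonds, to four different groups: the methyl group, the amino group it began with, O10 and N6. O10 sits between C7 and C3, which makes it the oxygen of a vinyl ether. The carbonyl group is gone, and the carbon-carbon double bond of the vinyl group is drawn on both sides of the arrow. N6 keeps its one hydrogen, and C3 keeps its own.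

Across the row of the chain, N13-N1 forms and N14-H1 forms. N1-H1 breaks. N13-C4 drops to a single bond, C5-N14 drops to a single bond, and C4-C5 rises to a double bond. Ammonia is split over the two ends of the row: its nitrogen goes onto N13, H1 goes onto N14, and the double bonds shift inward to the middle of the row. The reacting atoms H1, N1, N13, C4, C5 and N14 form a ring of six atoms at the transition state. The product is `C[C:4]([N:13](N)[NH2:1])=[C:5](N)[NH2:14]`. Both carbon-nitrogen double bonds are gone, and the one double bond left joins C4 to C5. C5 now carries two amino groups, the one it began with and N14, which has picked up H1. C4 still carries its methyl group. N13 has three single bonds, to C4, to N1 and to the amino group it began with, and N1 has two hydrogens left.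

Side by side, each reaction makes two new bonds and breaks one, and each ends in an open chain with no ring in the drawing. Each also keeps its methyl group where it was. The first reaction turns a carbon-oxygen double bond into a single bond, and the second reaction trades two carbon-nitrogen double bonds for one carbon-carbon double bond. In the second reaction H1 passes from N1 to N14. Looking at where the bonds to hydrogen sit, one or more of the bonds that form or break in the second reaction end at a hydrogen atom, in the first reaction none does; both start from two molecules and end as one; the two are paired because their electronic barriers lie within 5.0 kcal/mol, their heavy atoms within three, they share no molecule and are not of one class.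

Each barrier is counted from the separated molecules; all stand at ωB97M-V/def2-TZVP on geometries from B3LYP-D3(BJ)/def2-SVP in the gas phase. Zero-point and thermal terms come from a frequency calculation at B3LYP-D3(BJ)/def2-SVP, at 298.15 K.

The first reaction's barrier in kcal/mol: electronic energy 56.5; with zero-point energy 58.2; enthalpy 56.7; free energy (harmonic, 1 atm) 72.5; free energy (low modes after Grimme, 1 M) 70.3.

The barrier of the second reaction, kind by kind, in kcal/mol: 59.2 (electronic energy), 59.5 (with zero-point energy), 58.3 (enthalpy), 69.7 (free energy, harmonic, 1 atm), 67.7 (free energy, low modes after Grimme, 1 M).

At 298.15 K a move of the standard state from 1 atm to 1 M takes 1.9 kcal/mol (RT ln 24.46) off both free-energy barriers: two molecules become one saddle point in each reaction. Apart from the standard state, the last step moves the first reaction's barrier by about -0.3 and the second's by about 0.0 kcal/mol: the low modes' treatment after Grimme.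

The second reaction's barrier is the higher by 2.7 kcal/mol in electronic energy and the lower by 2.6 kcal/mol in free energy (low modes after Grimme, 1 M): the two have changed places. Zero-point energy gives +1.4, the step to enthalpy -0.3, the step to free energy +4.4 and the last step -0.2 kcal/mol to the first reaction's barrier less the second's; a plus raises the first reaction's barrier against the second's. No other step moves the gap as far as the step to free energy does; among pairs of this kind (a hydrogen at the changing bonds in one reaction alone; both from two molecules to one) chosen as this one is, computed alike, in which one step leads at all, it is that step in 42 of every 100. From enthalpy to free energy (harmonic, 1 atm) the first reaction's barrier shifts by +15.8 and the second reaction's by +11.4 kcal/mol; 4.4 kcal/mol lies between the two steps, and the higher one is the first reaction's. Of the first reaction's step of +15.8 kcal/mol from enthalpy to free energy (harmonic, 1 atm), translation gives +10.8, rotation +5.9, the vibrations -0.9 kcal/mol. The second reaction: translation +10.1, rotation +3.1, vibrations -1.8 kcal/mol: together the step of +11.4 kcal/mol from enthalpy to free energy (harmonic, 1 atm). The gap between the two steps comes from the motion of whole molecules (translation and rotation), 3.5 kcal/mol, and, the same way, from the vibrations, 0.9 kcal/mol; the larger of the two differences comes from the motion of whole molecules in 82 of 100 pairs of this kind in which this step leads. The zero-point step is the lower where a hydrogen is among the atoms whose bonds form or break, as in 67 of 100 pairs of this kind; here every pair of the kind is counted, whichever step leads, and only the two zero-point steps are compared.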